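`CO[C:4]1=[C:8](C2OCCO2)[C@H:3]2CC[C@@H:7]1[C:9]2=[O:6]`

Let us look at the board before we touch any number. C4 carries a methoxy group, and its neighbour C8 carries a five-membered ring with two oxygen atoms, attached through the carbon between those oxygens. C4 and C8 share the double bond. C7 stands next to C4 and C3 stands next to C8; these two are the bridgeheads, each with one hydrogen. Between them lies C9, the ketone carbon, double-bonded to O6, and on the other side two methylene groups link C3 and C7. Counting C3, C8, C4, C7 and the two methylene carbons, we have a six-membered ring.

Here is the step as drawn: `CO[C:4]1=[C:8](C2OCCO2)[C@H:3]2CC[C@@H:7]1[C:9]2=[O:6]>>CO[C:4]1=[CH:7]CC[CH:3]=[C:8]1C1OCCO1.[C-:9]#[O+:6]`.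

As drawn, from left to right, this step is a cheletropic loss of carbon monoxide from a cyclic ketone to a diene.

We read the changes off the two sides. C3-C9 breaks and C7-C9 breaks, and C9 leaves with O6 as a molecule of its own. C3-C8 rises to a double bond, C4-C7 rises to a double bond, C9-O6 rises to a triple bond, and C8-C4 drops to a single bond. The six-membered ring stays, and the methoxy group and the oxygen ring stay on C4 and C8. So one bridge goes and a ring with two double bonds remains.

The saddle point and the minima on both sides are optimised at B3LYP-D3(BJ)/def2-SVP, and every other level here is a single point on those geometries. What does each of those levels do to the barrier? How high is the barrier at each? And what separates the two sides of the step in energy?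

The level is B3LYP-D3(BJ)/def2-SVP in the gas phase and the energies are given in electronic energy, unless something else is named; a barrier is counted from the reactant at its lowest located minimum.

We begin with the dispersion term, taken alone. At B3LYP-D3(BJ)/def2-SVP, in electronic energy, the D3(BJ) dispersion term lowers the barrier, counted from the reactant at its lowest located minimum, by 1.2 kcal/mol. What does M06-2X/def2-TZVP do to the same saddle point? In electronic energy in the gas phase, the change from B3LYP-D3(BJ)/def2-SVP to M06-2X/def2-TZVP//B3LYP-D3(BJ)/def2-SVP moves the barrier, counted from the reactant at its lowest located minimum, by 0.5 kcal/mol, which counts as about the same. Now PBE0-D3(BJ)/def2-SVP. In electronic energy in the gas phase, the change from B3LYP-D3(BJ)/def2-SVP to PBE0-D3(BJ)/def2-SVP//B3LYP-D3(BJ)/def2-SVP raises the barrier, counted from the reactant at its lowest located minimum, by 6.4 kcal/mol. Then we keep that functional and change the basis set, to PBE0-D3(BJ)/def2-TZVP. In electronic energy in the gas phase, the change from B3LYP-D3(BJ)/def2-SVP to PBE0-D3(BJ)/def2-TZVP//B3LYP-D3(BJ)/def2-SVP raises the barrier, counted from the reactant at its lowest located minimum, by 4.0 kcal/mol.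

Now the barriers themselves, in the same order of levels. With the saddle point and the minima on both sides kept as optimised at B3LYP-D3(BJ)/def2-SVP, the barrier in electronic energy above the reactant at its lowest located minimum in the gas phase comes to 34.9 kcal/mol at B3LYP-D3(BJ)/def2-SVP, 36.1 kcal/mol at B3LYP/def2-SVP, 35.9 kcal/mol at M06-2X/6-31G(d), 35.4 kcal/mol at M06-2X/def2-TZVP, 41.2 kcal/mol at PBE0-D3(BJ)/def2-SVP and 38.9 kcal/mol at PBE0-D3(BJ)/def2-TZVP.

For the two sides of the step, the calculation gives a 9.1 kcal/mol reaction energy in electronic energy between the separate, relaxed molecules of the two sides at B3LYP-D3(BJ)/def2-SVP in the gas phase, next to a 5.7 kcal/mol reaction energy in electronic energy between the separate, relaxed molecules of the two sides at B3LYP/def2-SVP//B3LYP-D3(BJ)/def2-SVP in the gas phase. The next two levels show a 6.9 kcal/mol reaction energy in electronic energy between the separate, relaxed molecules of the two sides at M06-2X/6-31G(d)//B3LYP-D3(BJ)/def2-SVP in the gas phase and a 2.7 kcal/mol reaction energy in electronic energy between the separate, relaxed molecules of the two sides at M06-2X/def2-TZVP//B3LYP-D3(BJ)/def2-SVP in the gas phase. The final two show a 19.6 kcal/mol reaction energy in electronic energy between the separate, relaxed molecules of the two sides at PBE0-D3(BJ)/def2-SVP//B3LYP-D3(BJ)/def2-SVP in the gas phase and a 15.3 kcal/mol reaction energy in electronic energy between the separate, relaxed molecules of the two sides at PBE0-D3(BJ)/def2-TZVP//B3LYP-D3(BJ)/def2-SVP in the gas phase.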